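Notes to self, one step. Start with the reactant `C[CH:7](C)[C:3]1([Se@@:5](C)=[O:2])CCC1`. The molecule carries a four-membered carbon ring. C3 is a ring carbon and holds two groups besides its ring neighbours: the selenium Se5 and the branched carbon C7. Se5 also has a methyl group and a double bond to O2. C7 has two methyl groups and the hydrogen H7. C3 has no hydrogen in the drawing; the hydrogen that moves comes from C7. So the atoms in play run in a chain: H7 on C7, C7 on C3, C3 on Se5, Se5 on O2.

The whole step as drawn is `C[CH:7](C)[C:3]1([Se@@:5](C)=[O:2])CCC1>>C[C:7](C)=[C:3]1CCC1.C[Se:5][OH:2]`. The step drawn here, read from left to right, is a selenoxide syn elimination. Comparing the two sides, H7-C7 breaks, C3-Se5 breaks and H7-O2 forms. C7-C3 rises to a double bond and Se5-O2 drops to a single bond. On the left O2 is bonded to Se5 alone; on the right O2 carries the former H7 as well. C7 keeps its two methyl groups and Se5 keeps its methyl group. The ring stays four-membered in `C[C:7](C)=[C:3]1CCC1`. The selenium fragment `C[Se:5][OH:2]` holds Se5, O2 and H7.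

Before following the path, fix the terms: the setting, unless another is named: electronic energy, B3LYP-D3(BJ)/def2-SVP, the gas phase, with a barrier measured from the minimum at the reactant end of the path. Also, by bond order is meant the Wiberg bond order in the IAO basis. The path runs in one stage.

Where does the transition state lie? 60% of the stretch of the path in which the bonds change lies before the transition state. The atoms to look at there are H7 and Se5. 60% into the stretch of the path in which the bonds change, the electronic energy at B3LYP-D3(BJ)/def2-SVP in the gas phase stands at 15.0 kcal/mol above the minimum at the reactant end of the path; H7-O2 is 1.33 Å long (bond order 0.37), H7-C7 is 1.28 Å long (0.51), C3-Se5 is 2.56 Å long (0.39). How far have the bond changes come there? Judged by how far the bond changes have come at the transition state, 46% on average (under 40% early, over 60% late), the transition state is central; the per cent of the stretch says where it lies on the way, which is another measure. How high is the climb to it? The calculation finds a 15.0 kcal/mol barrier above the minimum at the reactant end of the path, in electronic energy at B3LYP-D3(BJ)/def2-SVP in the gas phase. Next to it stands a 23.5 kcal/mol barrier above the minimum at the reactant end of the path, in electronic energy at ωB97M-V/def2-TZVP//B3LYP-D3(BJ)/def2-SVP in the gas phase.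

Do H7-C7 and H7-O2 change together or one after the other? Along the path H7-C7 and H7-O2 change together. And how do they stand at the transition state itself? At the transition state, H7-C7 and H7-O2 are about equally far along. Where on the stretch is C3-Se5 half changed? C3-Se5 is half changed at 60% of the stretch of the path in which the bonds change.

Then read H7-O2, H7-C7 and C3-Se5 once more, at the close of the stretch. 100% into the stretch of the path in which the bonds change, the electronic energy at B3LYP-D3(BJ)/def2-SVP in the gas phase stands at 2.7 kcal/mol below the minimum at the reactant end of the path; H7-O2 is 0.98 Å long (bond order 0.80), H7-C7 is 1.89 Å long (0.07), C3-Se5 is 2.84 Å long (0.07). At 100% of that stretch the path is not yet at its end: the energy there lies 11.3 kcal/mol above the minimum at the product end of the path. The step comes out at a -14.0 kcal/mol reaction energy between the minima at the two ends of the path, in electronic energy at B3LYP-D3(BJ)/def2-SVP in the gas phase.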